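Take nothing on trust, and begin with what is drawn: `CC(C)[C:6]#[N+:3][O-:7].C1CC1[C:9]#[CH:4]>>CC(C)[c:6]1[n:3][o:7][c:9](C2CC2)[cH:4]1`. On the left, C6 carries an isopropyl group and is joined by a triple bond to N3, which bears a formal positive charge. O7 is bonded to N3 and bears a formal negative charge. In the partner, C9 carries the cyclopropyl ring and is joined by a triple bond to C4, the terminal carbon with its one hydrogen. On the right both formal charges are gone, and the isopropyl group and the cyclopropyl ring are each still in place on their carbons.

The step drawn here, read from left to right, is a 1,3-dipolar cycloaddition of a nitrile oxide to an alkyne.

Which end meets which? The labels settle that from the structures alone: C6-C4 forms, joining the carbon with the hydrogen to the carbon with the isopropyl group, and O7-C9 forms, joining the oxygen to the carbon with the cyclopropyl ring. The product as drawn holds a new five-membered ring. C4 keeps its hydrogen and stands between C6 and C9.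

A drawing holds no energies and no distances; for those the calculation has to be asked. Here the level is B3LYP-D3(BJ)/def2-SVP in the gas phase, energies are told in electronic energy and a barrier is measured from the complex of the two partners, save where something else is named, and by bond order is meant the Wiberg bond order in the IAO basis.

Take the two pairs of atoms, C6 with C4 and O7 with C9: what do they measure at the start of the stretch, and at what energy? 1% of the way along the stretch of the path in which the bonds change, the electronic energy at B3LYP-D3(BJ)/def2-SVP in the gas phase lies 13.5 kcal/mol above the complex of the two partners; C6-C4 measures 2.48 Å (bond order 0.07), O7-C9 measures 2.63 Å (0.05).

Where does the transition state lie? The transition state comes at 21% of the stretch of the path in which the bonds change.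

Is that early or late, and by what yardstick? Early or late is judged here by the bond orders: on average the two forming bonds have come 18% of their way at the transition state (early under 40%, late over 60%), which makes it early; the place on the way, in per cent of the stretch, is a second measure.

How high is the barrier? The calculation gives a 17.7 kcal/mol barrier at B3LYP-D3(BJ)/def2-SVP in the gas phase, in electronic energy, above the complex of the two partners. Right beside it stands a 20.7 kcal/mol barrier at ωB97M-V/def2-TZVP//B3LYP-D3(BJ)/def2-SVP in the gas phase, in electronic energy, above the complex of the two partners.

Do C6-C4 and O7-C9 change together, or one after the other? Along the path O7-C9 lags behind C6-C4.

By how much of the stretch do they differ? C6-C4 has made half of its change by 40% of the stretch of the path in which the bonds change, and O7-C9 has made half of its change by 58% of that stretch. The path has a single stage.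

And what do C6-C4 and O7-C9 measure once the transition state is behind them? 48% of the way along the stretch of the path in which the bonds change, the electronic energy at B3LYP-D3(BJ)/def2-SVP in the gas phase lies 2.8 kcal/mol above the complex of the two partners; C6-C4 measures 1.80 Å (bond order 0.76), O7-C9 measures 2.19 Å (0.46).

At 48% of that stretch the path is not yet at its end: the energy there lies 77.2 kcal/mol above the minimum at the product end of the path. For the step as drawn the calculation finds a -74.4 kcal/mol reaction energy at B3LYP-D3(BJ)/def2-SVP in the gas phase, in electronic energy, between the minima at the two ends of the path.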